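`C([NH:9][C@@H:8]1[CH2:5][CH2:6][C@@H:4]([CH2:3][CH2:2]1)[NH2:1])c1cc(n(-c2ccc(cc2)Cl)c1C)-c1ccc(Cl)cc1`

The part that moves is the saturated carbocycle C8-C5-C6-C4-C3-C2, shown here within the whole molecule: `C([NH:9][C@@H:8]1[CH2:5][CH2:6][C@@H:4]([CH2:3][CH2:2]1)[NH2:1])c1cc(n(-c2ccc(cc2)Cl)c1C)-c1ccc(Cl)cc1`. No bond forms or breaks: this is a cyclohexane ring leaving its chair. The ring carries substituents only at C8 and C4, which face each other across it. The atoms C5, C6, C3 and C2 are methylene groups, with C5 and C2 bonded to C8, and C6 and C3 bonded to C4. On C4 sits the primary amine N1, and H1 is one of its hydrogens. On C8 sits the secondary amine N9, whose other carbon bond runs through a methylene group to a pyrrole. That pyrrole bears a methyl group on the carbon beside the methylene-bearing carbon, a para-chlorophenyl group on its ring nitrogen, and another para-chlorophenyl group on the carbon at the far side of that nitrogen. None of these aromatic rings belongs to the labelled moving part.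

Both geometries and energies come from OrbMol v2, a neural network potential. The drawing fixes the configuration at C8 and C4 and leaves the shape of the ring open. In the starting chair, which nitrogen is axial and which is equatorial? What form does the ring reach when it leaves that chair? Does H1 travel toward N9 along the way, given that their carbons stand at opposite ends of the ring? What energy does the passage require, and where does the path end relative to its start?

The chair is the one in which N9 on C8 is axial and N1 on C4 is equatorial. The path starts from this chair, which need not be the lower one. A chair lies at the start and a twist-boat at the end. The total pucker of the ring goes from 0.57 Å in the chair to 0.58 Å at the saddle point and to 0.75 Å in the twist-boat. At the transition state H1···N9 stands at 2.5 Å; it is 4.5 Å in the chair and 2.2 Å in the twist-boat. The potential aims to copy ωB97M-V/def2-TZVPD. The energies follow along the same path. Barriers count from the first minimum, in gas-phase electronic energy. The path crosses a barrier of 10.0 kcal/mol. The path started from one starting conformer. The end lies 4.9 kcal/mol above the start. The profile also holds a return barrier of 5.1 kcal/mol. Other ways out of this chair, and the other chair, were not computed.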